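Look at the reacting atoms in `C[C:1]#[N+:5][CH2-:7].C/[CH:2]=[CH:8]/CC#N>>C[C:1]1=[N:5][CH2:7][C@@H:8](CC#N)[C@@H:2]1C`. On the left-hand molecule, C1 carries a methyl group and is triple-bonded to N5, which bears the formal positive charge. N5 is joined to the methylene end C7, which bears the formal negative charge. On the other molecule, C2 carries a methyl group, C8 carries a cyanomethyl group, and these two atoms share a double bond. What has to change? C1-C2 forms, C7-C8 forms, C1-N5 drops to a double bond, and C2-C8 drops to a single bond. You end with `CC1=NC[C@@H](CC#N)[C@@H]1C`, a ring of five atoms.

As drawn, from left to right, this step is a 1,3-dipolar cycloaddition of a nitrile ylide to an alkene.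

How high should the climb be? The forecaster reasoned that a dipole of this kind should start from a low intrinsic barrier. It reasoned that substituents on both alkene carbons and the bending of the linear ylide would add some cost. And where should the step end? The forecaster reasoned that two new carbon-carbon single bonds would replace two pi bonds. It reasoned that a charge-separated dipole would become a neutral ring, and that the reaction should run downhill.

Now to the calculation. For all that comes, the level is ωB97M-V/def2-TZVP//B3LYP-D3(BJ)/def2-SVP in the gas phase, the energies are given in electronic energy and a barrier is counted from the separated molecules, unless something else is named. The saddle point lies at a barrier of 5.6 kcal/mol at ωB97M-V/def2-TZVP//B3LYP-D3(BJ)/def2-SVP in the gas phase, in electronic energy, above the separated molecules. As for the climb, the blind forecast of 12.0 kcal/mol for the barrier in electronic energy above the separated molecules at ωB97M-V/def2-TZVP//B3LYP-D3(BJ)/def2-SVP in the gas phase came out 6.4 kcal/mol too high.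

Does this saddle point carry one number only? Hold the structures still and change the method: with the saddle point and the minima on both sides kept as optimised at B3LYP-D3(BJ)/def2-SVP, the barrier in electronic energy above the separated molecules in the gas phase comes to 2.7 kcal/mol at B3LYP-D3(BJ)/def2-SVP, 10.3 kcal/mol at B3LYP/6-31G(d), 3.0 kcal/mol at M06-2X/6-31G(d), 6.9 kcal/mol at ωB97X-D/def2-TZVP and 5.6 kcal/mol at ωB97M-V/def2-TZVP. Now take the shifts one at a time. From B3LYP-D3(BJ)/def2-SVP to B3LYP/6-31G(d)//B3LYP-D3(BJ)/def2-SVP the barrier, counted from the separated molecules, rises by 7.6 kcal/mol; both barriers are in electronic energy in the gas phase. The next comparison starts from the same place: from B3LYP-D3(BJ)/def2-SVP to M06-2X/6-31G(d)//B3LYP-D3(BJ)/def2-SVP the barrier, counted from the separated molecules, moves by 0.3 kcal/mol: the two values count as about the same; both barriers are in electronic energy in the gas phase. And the third? From B3LYP-D3(BJ)/def2-SVP to ωB97X-D/def2-TZVP//B3LYP-D3(BJ)/def2-SVP the barrier, counted from the separated molecules, rises by 4.2 kcal/mol; both barriers are in electronic energy in the gas phase.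

What happens once a continuum surrounds the molecules? The barrier, counted from the separated molecules, rises by 2.5 kcal/mol on the way from the gas phase into a conductor-like polarizable continuum model of acetonitrile, at B3LYP-D3(BJ)/def2-SVP, in electronic energy, and the barrier, counted from the separated molecules, rises by 3.2 kcal/mol on the way from the gas phase into the SMD (solvation model based on density) continuum model of acetonitrile, at B3LYP-D3(BJ)/def2-SVP, in electronic energy. Is there a second solvent? Yes: the barrier, counted from the separated molecules, rises by 1.4 kcal/mol on the way from the gas phase into a conductor-like polarizable continuum model of toluene, at B3LYP-D3(BJ)/def2-SVP, in electronic energy, and the barrier, counted from the separated molecules, rises by 2.3 kcal/mol on the way from the gas phase into the SMD (solvation model based on density) continuum model of toluene, at B3LYP-D3(BJ)/def2-SVP, in electronic energy.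

Where does the step lead? The path ends with a reaction energy of -72.1 kcal/mol at ωB97M-V/def2-TZVP//B3LYP-D3(BJ)/def2-SVP in the gas phase, in electronic energy, between the minima at the two ends of the path. The calculation finds a reaction energy of -77.9 kcal/mol at ωB97M-V/def2-TZVP//B3LYP-D3(BJ)/def2-SVP in the gas phase, in electronic energy, between the separate, relaxed molecules of the two sides. The same path shows a reaction energy of -63.7 kcal/mol at B3LYP-D3(BJ)/def2-SVP in the gas phase, in electronic energy, between the minima at the two ends of the path. The blind forecast of -52.0 kcal/mol for the reaction energy in electronic energy between the separate, relaxed molecules of the two sides at ωB97M-V/def2-TZVP//B3LYP-D3(BJ)/def2-SVP in the gas phase came out 25.9 kcal/mol too high.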